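A forecaster looking at this case had the two structures and the bonds that change in front of it, and it had no number of any kind: no energy, no length, no bond order. The reaction as drawn is `CC[CH:9]=[N+:3]=[N-:2].C[C:7]#[C:4]c1ccccn1>>CC[C@@H:9]1[N:3]=[N:2][C:7](C)=[C:4]1c1ccccn1`. As drawn, from left to right, this step is a 1,3-dipolar cycloaddition of a diazo compound to an alkyne. Partner A is `CC[CH:9]=[N+:3]=[N-:2]`, which bears N2, N3 and C9, and partner B is `C[C:7]#[C:4]c1ccccn1`, which bears C4 and C7.

The drawing alone gives a fair amount. C9 is the carbon end of the diazo unit and carries an ethyl group, and N2 is the terminal nitrogen at the other end of that unit. C4 carries the pyridine ring and C7 carries the methyl group. Two bonds form, C9-C4 and N2-C7, and they close a five-membered ring made of C9, N3, N2, C7 and C4. C9-N3 is drawn double in partner A and single in the product, while C4-C7 is drawn triple in partner B and double in the product. What the drawing cannot give is the height of the barrier, the lengths at the saddle point or the position of that point along the path.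

The forecaster reasoned from the frontier orbitals. It judged the alkyl-substituted diazo compound to be a fairly electron-rich dipole with C9 as its nucleophilic end. It thought the pyridyl group would lower the acceptor orbital of the alkyne. That interaction should help the reaction, the forecaster's argument ran, but an alkyne was expected to be a poorer dipolarophile than an activated alkene. It also expected the cost of uniting two molecules to raise the barrier above the encounter complex. The forecaster reasoned that the strongest orbital interaction should lie between C9 and C4. That bond should therefore be the shorter of the two forming bonds, and N2-C7 should trail it. The forecaster pictured both bonds as still long at the saddle point and the alkyne as only starting to bend. It concluded that the transition state should be early, and it thought that a favourable overall ring formation would go with this.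

The geometry comes next. The optimised saddle point has C9-C4 measuring 2.26 Å at the transition state. The forecast of 2.20 Å for C9-C4 came out 0.06 Å too short, which counts as a hit. The path ends with C9-C4 measuring 1.50 Å at the product end of the path. The other new bond appears at the saddle point with N2-C7 measuring 2.38 Å at the transition state. The forecast of 2.50 Å for N2-C7 came out 0.12 Å too long, which counts as a hit. The ring is completed with N2-C7 measuring 1.43 Å at the product end of the path.

Distances alone leave the electronic state of these bonds open. By bond order is meant the Wiberg bond order in the IAO basis, by charge the IAO charge, at B3LYP-D3(BJ)/def2-SVP. The two new bonds stand at a bond order of 0.28 for C9-C4 at the transition state and a bond order of 0.22 for N2-C7. The bonds already present in the partners show a bond order of 1.33 for C9-N3, a bond order of 2.44 for C4-C7 and a bond order of 2.28 for N3-N2. Expressed as progress, C9-C4 has made 28% of its change in bond order, and N2-C7 has made 20% of its change in bond order. On average the two forming bonds stand at 24% of their change in bond order, and the calculation has a synchronicity of 0.85 at the transition state. On the position of the saddle point along the path, the blind forecast that the transition state would be early holds: the saddle point is early. The path has a single stage.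

Charge is the next matter. At the saddle point, partner A has given up 0.12 e of charge at the transition state, and partner B has taken up 0.12 e of charge at the transition state. The path runs from a charge of -0.25 e on C9 at the reactant end of the path to a charge of -0.12 e on C9 at the transition state. Across the forming bond it runs from a charge of -0.08 e on C4 at the reactant end of the path to a charge of -0.11 e on C4 at the transition state. Among the frontier orbitals of the separate partners, the gap from the HOMO of partner A to the LUMO of partner B at B3LYP-D3(BJ)/def2-SVP, 4.5 eV, is smaller than the gap from the HOMO of partner B to the LUMO of partner A at B3LYP-D3(BJ)/def2-SVP, 5.3 eV.

Energies enter at this stage. Energies are given in free energy (harmonic, 1 atm) at ωB97M-V/def2-TZVP//B3LYP-D3(BJ)/def2-SVP in the gas phase and a barrier is counted from the complex of the two partners, unless something else is named. Reshaping the partners has its price, and the electronic distortion energy of partner A at B3LYP-D3(BJ)/def2-SVP in the gas phase, 14.0 kcal/mol, is larger than that of partner B, 11.6 kcal/mol. Against that price stands an electronic interaction energy of -17.6 kcal/mol between the two distorted partners at the transition state at B3LYP-D3(BJ)/def2-SVP in the gas phase. The step as a whole comes with a -47.7 kcal/mol reaction energy in free energy (harmonic, 1 atm) between the minima at the two ends of the path at ωB97M-V/def2-TZVP//B3LYP-D3(BJ)/def2-SVP in the gas phase. One measure of the climb is a barrier that comes to 8.1 kcal/mol in electronic energy above the separated molecules at B3LYP-D3(BJ)/def2-SVP in the gas phase. The climb at the end of this account is a barrier that comes to 20.4 kcal/mol in free energy (harmonic, 1 atm) above the complex of the two partners at ωB97M-V/def2-TZVP//B3LYP-D3(BJ)/def2-SVP in the gas phase. The blind forecast of 22.0 kcal/mol for the barrier in free energy (harmonic, 1 atm) above the complex of the two partners at ωB97M-V/def2-TZVP//B3LYP-D3(BJ)/def2-SVP in the gas phase came out 1.6 kcal/mol too high, which counts as a hit.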